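Two bonds have to be made in `CN(C)C(=O)[CH:1]=[N+:8]=[N-:5].C[C:9]1=[CH:4]C1>>CN(C)C(=O)[C@@H:1]1[N:8]=[N:5][C@@:9]2(C)C[C@@H:4]12`, C1-C4 and N5-C9, and two drawn double bonds, C1-N8 and C4-C9, each drop to a single bond. Nothing breaks outright. One reactant is a diazo compound: C1 carries one hydrogen and the dimethylamide group, and it is joined through N8 to the terminal nitrogen N5, a chain of three atoms. As drawn, N8 bears a formal positive charge and N5 a formal negative one. The other reactant is a cyclopropene: C9 carries the methyl group, C4 carries one hydrogen, and a methylene carbon closes the three-membered ring with them. C4-C9 is the double bond of that ring.

Each end of the chain bonds to one end of that double bond: C1, the carbon with the dimethylamide group, bonds to C4, and N5, the terminal nitrogen, bonds to C9, the carbon with the methyl group. N8 remains between C1 and N5, the link N8-N5 is drawn double on both sides of the arrow, and the product as drawn has no formal charges. C1, N8, N5, C9 and C4 thus make up a five-membered ring in the product, fused to the three-membered ring along C4-C9, the bond shared by both rings. The methylene carbon keeps its two ring bonds. C9 ends up with no hydrogen, bearing N5, the methyl group, the methylene carbon and C4. C1, C4 and C9 are stereocentres in the product as drawn. The dimethylamide group stays on C1. At the saddle point the reacting atoms form a ring of five atoms, and the amide carbonyl group is s-trans to the reacting C1-N8 double bond.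

Energies are electronic, at B3LYP-D3(BJ)/def2-SVP; the barrier is counted from the complex of the two partners; each number in a solvent rests on single points at the gas-phase geometries and is set against the gas phase; 0.5 kcal/mol or less counts as about the same. The calculation gives this step a barrier of 15.9 kcal/mol in the gas phase. The conductor-like model raises the barrier by 0.5 kcal/mol in acetonitrile and raises it by 0.3 kcal/mol in toluene: both count as about the same as in the gas phase. SMD raises the barrier by 0.4 kcal/mol in acetonitrile and raises it by 0.3 kcal/mol in toluene: both count as about the same as in the gas phase. The conductor-like model and SMD lie within 0.5 kcal/mol of each other in the barrier, for each solvent. Charges are IAO charges. The labelled atoms are C1, N8 and N5 of the diazo unit and C4 and C9 of the ring double bond, and at them C1-C4 and N5-C9 form while C1-N8 and C4-C9 drop to single bonds. Signs aside, the labelled atoms bear 0.25 e less charge at the transition state than at the reactant end of the path. Of every 100 steps computed alike whose labelled atoms bear over 0.10 e less charge, signs aside, at the transition state, acetonitrile in the conductor-like model lowers the barrier in 31, leaves it about the same in 36 and raises it in 33: this step is one of the 36 with about the same barrier; in SMD acetonitrile leaves this step's barrier about the same.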